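`C[C:7]1(C)[CH:9]=[CH:4][CH:8]=[C:5](c2ccc(Cl)cc2)[S:6]1`

One bond has to be broken, S6-C7, and every atom pair bonded in the product is already bonded in the reactant: `C[C:7]1(C)[CH:9]=[CH:4][CH:8]=[C:5](c2ccc(Cl)cc2)[S:6]1>>C[C:7](C)=[CH:9]/[CH:4]=[CH:8]\[C:5](c1ccc(Cl)cc1)=[S:6]`.

The step drawn here, read from left to right, is a six-electron ring opening of a 2H-thiopyran, in which the bond from sulfur to the saturated ring carbon breaks, to an open-chain thiocarbonyl compound with a cis middle double bond.

What does the ring of the reactant look like? It has six atoms, running S6, C5, C8, C4, C9, C7 and back to S6. Its two carbon-carbon double bonds are C9-C4 and C8-C5, and C4-C8 is the single bond joining them.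

What sits at the two ends of the breaking bond? C7 is the saturated ring carbon: it bears two methyl groups and has S6 and C9 as its ring neighbours. S6 is an uncharged ring sulfur with two neighbours, C7 and C5.

What do the remaining ring atoms carry? C5 bears a para-chlorophenyl group, and C8, C4 and C9 each bear one hydrogen.

What happens to the other ring bonds when S6-C7 breaks? C9-C4 drops to a single bond, and C8-C5 drops to a single bond. C4-C8 rises to a double bond, C7-C9 rises to a double bond, and S6-C5 rises to a double bond.

What does each end of the new chain bear? S6 is now a terminal sulfur with C5 as its one neighbour, and C5 keeps the para-chlorophenyl group. At the far end, C7 is an alkene carbon carrying its two methyl groups.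

Counted from the reactant at its lowest located minimum: electronic energies, gas phase, geometries from B3LYP-D3(BJ)/def2-SVP throughout.

+0.4 kcal/mol: by so much this step's barrier moves from B3LYP/def2-SVP, 24.2 kcal/mol, to B3LYP-D3(BJ)/def2-SVP, 24.6 kcal/mol.

In its class 290 steps are computed alike, median move +0.1 kcal/mol; eight of ten of those steps lie between -0.1 kcal/mol and +0.5 kcal/mol: this step lies inside that span.

The class's median move is small, +0.1 kcal/mol, so it is the allowance that counts; what carries over to a next step computed alike is the barrier at B3LYP/def2-SVP plus the class's median, with an allowance of 0.4 kcal/mol, as an estimate of the barrier at B3LYP-D3(BJ)/def2-SVP: in the class itself that held for eight of ten or more of the steps.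

With no median added, this step's two barriers, 24.2 kcal/mol and 24.6 kcal/mol, are 0.4 kcal/mol apart; with the median added the sum reads 24.3 kcal/mol and misses by 0.3 kcal/mol: within the allowance.

This step belongs to the 290 steps counted. B3LYP-D3(BJ)/def2-SVP puts this step's barrier too low: on the same geometries ωB97M-V/def2-TZVP gives 32.4 kcal/mol.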